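Read the drawing before anything else: `CNC(=O)[C:1](COC/[CH:4]=[CH:2]/[CH:5]=[CH2:6])=[CH2:8]>>CNC(=O)[C@@:1]12COC[C@@H:4]1[CH:2]=[CH:5][CH2:6][CH2:8]2`. C1 bears the amide group, and it also bears a methylene that leads through the ether oxygen and a second methylene to C4. C8 is a methylene end, double-bonded to C1. C4 starts a chain of four carbons, C4, C2, C5 and C6, drawn with double bonds at C4-C2 and C5-C6, and C6 is a methylene end too.

Which bonds must change? C6-C8 and C4-C1 form. C8-C1, C4-C2 and C5-C6 each drop to a single bond, and C5-C2 rises to a double bond. The product holds a six-membered carbon ring fused to a five-membered ether ring. The step drawn here, read from left to right, is an intramolecular Diels-Alder reaction. At the saddle point the ring fusion is cis.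

What should the climb cost? The forecaster reasoned that the amide carbonyl on C1 would activate C8-C1 only modestly. It expected the two substituents on C1 to hinder the closing of C4-C1. The tether should save some freedom but add some distortion. And what should the step release? The forecaster reasoned that trading two pi bonds for two new single bonds should release energy strongly. It expected the lost amide conjugation, the new quaternary centre and the fused bicycle to temper that gain.

Now the numbers, and one convention has to come first: unless something else is named, barriers are counted from the reactant at its lowest located minimum and given in electronic energy, in the gas phase, at ωB97M-V/def2-TZVP//B3LYP-D3(BJ)/def2-SVP. The calculation finds a 21.5 kcal/mol barrier at ωB97M-V/def2-TZVP//B3LYP-D3(BJ)/def2-SVP in the gas phase, in electronic energy, above the reactant at its lowest located minimum. For this height, the blind forecast of 24.0 kcal/mol for the barrier in electronic energy above the reactant at its lowest located minimum at ωB97M-V/def2-TZVP//B3LYP-D3(BJ)/def2-SVP in the gas phase turned out 2.5 kcal/mol too high.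

How much hangs on the method? Keeping the structures of the saddle point and of the minima on both sides as B3LYP-D3(BJ)/def2-SVP gave them, the barrier in electronic energy above the reactant at its lowest located minimum in the gas phase is 16.1 kcal/mol at B3LYP-D3(BJ)/def2-SVP, 23.4 kcal/mol at B3LYP/6-31G(d), 22.0 kcal/mol at ωB97X-D/6-311+G(d,p), 23.1 kcal/mol at ωB97X-D/def2-TZVP and 21.5 kcal/mol at ωB97M-V/def2-TZVP. The shifts come next, level by level: set against B3LYP-D3(BJ)/def2-SVP, B3LYP/6-31G(d)//B3LYP-D3(BJ)/def2-SVP raises the barrier, counted from the reactant at its lowest located minimum, by 7.3 kcal/mol; both barriers are in electronic energy in the gas phase. Then, set against B3LYP-D3(BJ)/def2-SVP, ωB97X-D/6-311+G(d,p)//B3LYP-D3(BJ)/def2-SVP raises the barrier, counted from the reactant at its lowest located minimum, by 5.9 kcal/mol; both barriers are in electronic energy in the gas phase. Likewise, set against B3LYP-D3(BJ)/def2-SVP, ωB97X-D/def2-TZVP//B3LYP-D3(BJ)/def2-SVP raises the barrier, counted from the reactant at its lowest located minimum, by 7.0 kcal/mol; both barriers are in electronic energy in the gas phase.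

Where does the step lead? The product lies at a reaction energy of -37.8 kcal/mol at ωB97M-V/def2-TZVP//B3LYP-D3(BJ)/def2-SVP in the gas phase, in electronic energy, between the reactant and the product, each at its lowest located minimum. The blind forecast of -32.0 kcal/mol for the reaction energy in electronic energy between the reactant and the product, each at its lowest located minimum at ωB97M-V/def2-TZVP//B3LYP-D3(BJ)/def2-SVP in the gas phase turned out 5.8 kcal/mol too high. The path spans a reaction energy of -40.4 kcal/mol at ωB97M-V/def2-TZVP//B3LYP-D3(BJ)/def2-SVP in the gas phase, in electronic energy, between the minima at the two ends of the path. That same path shows a reaction energy of -35.7 kcal/mol at B3LYP-D3(BJ)/def2-SVP in the gas phase, in electronic energy, between the minima at the two ends of the path.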